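`[Cl:1][C:9][Cl:8].CC(C)(c1cccc(F)c1)[C:5]#[CH:7]`

C9-C7 and C9-C5 are the two bonds you have to make, and you find their atoms in `[Cl:1][C:9][Cl:8].CC(C)(c1cccc(F)c1)[C:5]#[CH:7]>>CC(C)(c1cccc(F)c1)[C:5]1=[CH:7][C@@:9]1([Cl:1])[Cl:8]`. The step drawn here, read from left to right, is an addition of a singlet carbene to an alkyne (a cyclopropene forms).

What is there to break? As drawn, nothing: no atom leaves either molecule, and every atom on the left turns up again on the right. One bond does change, though. C7-C5 drops to a double bond.

Take the carbene now. Its carbon, C9, carries Cl1 and Cl8 and nothing else, so as drawn it has two bonds and no hydrogen. That molecule is dichlorocarbene.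

Now the alkyne. What sits on its two carbons? C7 is the terminal end and bears one hydrogen. C5 is the inner end and bears a carbon that has no hydrogen of its own. That carbon holds two methyl groups and a benzene ring. And where is the fluorine? It stands on the benzene ring, at the meta position, counted from the ring carbon that links the ring to the chain. Outside that ring, C7-C5 is the one multiple bond in the molecule.

So C9 has to end up bonded to both ends of one triple bond. What is new on the right? A three-membered ring made of C5, C7 and C9, with the double bond between C5 and C7. C9 now bears Cl1, Cl8, C5 and C7; C7 keeps its hydrogen, and C5 keeps the carbon with the two methyl groups and the benzene ring.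

The geometries come from B3LYP-D3(BJ)/def2-SVP; the barriers, electronic energies in the gas phase, count from the complex of the two partners. The two molecules first bind to a complex that lies 6.9 kcal/mol below them at B3LYP-D3(BJ)/def2-SVP; the saddle point lies above that complex and 3.4 kcal/mol below the separated molecules: hence the barriers here count from the complex. Keep basis-set superposition in mind: with a double-zeta basis, partners that sit close use each other's basis functions, so the complex and the saddle point both come out a few kcal/mol too low relative to the separated molecules. At B3LYP-D3(BJ)/def2-SVP this step's barrier is 3.5 kcal/mol, at ωB97M-V/def2-TZVP 7.0 kcal/mol: a move by +3.5 kcal/mol. For that change the class's median is +3.5 kcal/mol over 111 steps computed alike; eight of ten lie between +2.4 kcal/mol and +5.5 kcal/mol; this step lies inside that span. In eight of ten or more of these steps the class's median, added to the barrier at B3LYP-D3(BJ)/def2-SVP, gave the barrier at ωB97M-V/def2-TZVP to within 2.0 kcal/mol: on a next step of the class computed alike allow for that much. For this step too the sum came within the allowance: 7.0 kcal/mol, 0.0 kcal/mol from its barrier at ωB97M-V/def2-TZVP; taken as it is, the barrier at B3LYP-D3(BJ)/def2-SVP misses that at ωB97M-V/def2-TZVP by 3.5 kcal/mol; this step is one of the 111 steps counted.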